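Take a look at the board, everyone, and start with what is drawn: `N#CC[C:7]#[N+:6][S-:1].CO/[CH:3]=[CH:4]/C=O>>CO[C@@H:3]1[S:1][N:6]=[C:7](CC#N)[C@H:4]1C=O`. What do you see on the left? A nitrile sulfide: a chain of three atoms, C7, N6 and S1, with a triple bond joining C7 to N6, a formal positive charge on N6 and a formal negative charge on S1. What hangs on that chain? C7 carries a cyanomethyl group, a methylene with a cyano group at its end, and S1 is a bare terminus. Now the partner. It has a carbon-carbon double bond, C3 to C4, and each of those carbons holds one hydrogen. C3 carries a methoxy group, and C4 carries a formyl group. So each alkene carbon has an oxygen-bearing group on it or right next to it.

Which atoms can meet? The chain offers its two ends, C7 and S1, and the alkene offers C3 and C4. Two pairings are possible on the drawing. Which one does this reaction show? The end C7 meets C4, the carbon with the formyl group, and the end S1 meets C3, the carbon with the methoxy group. Two bonds form: C7-C4 and S1-C3. C7-N6 drops to a double bond, and C4-C3 drops to a single bond. The formal charges are gone in the product as drawn.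

Now count the ring in the product: it has five atoms. Walk around it and you pass S1, N6, C7, C4 and C3, and C3 now holds both sulfur and oxygen.

No structure was relaxed in a solvent: each number there rests on single points at the gas-phase geometries and is set against the gas phase; energies are electronic, at B3LYP-D3(BJ)/def2-SVP, the barrier counted from the complex of the two partners; 0.5 kcal/mol or less counts as about the same. For this step the calculation finds a barrier of 10.2 kcal/mol in the gas phase. For acetonitrile, the conductor-like model leaves the barrier unchanged to the tenth of a kcal/mol; SMD raises it by 0.3 kcal/mol: both count as about the same as in the gas phase. The methoxy group stays on C3, and the formyl group stays on C4. For toluene, the conductor-like model leaves the barrier unchanged to the tenth of a kcal/mol; SMD raises it by 0.5 kcal/mol: both count as about the same as in the gas phase. The cyanomethyl group stays on C7. Acetonitrile and toluene leave the barrier about where the other does, 0.0 kcal/mol apart, both in the conductor-like model. By charge is meant the IAO charge. The labelled atoms are the sulfur S1, the nitrogen N6 and the carbon C7 of the nitrile sulfide and the alkene carbons C3 and C4: C7-C4 forms, S1-C3 forms, C7-N6 drops to a double bond and C4-C3 drops to a single bond. Signs aside, the labelled atoms bear about as much charge at the transition state as at the reactant end of the path. In every 100 steps computed alike whose labelled atoms bear about as much charge, signs aside, at the transition state, acetonitrile in the conductor-like model lowers the barrier in 51, raises it in 16 and leaves it about the same in 33: this step belongs to the 33 with about the same barrier; in SMD acetonitrile leaves this step's barrier about the same.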